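`[CH:7]#[N+:4][NH-:6].COC(=O)[C:8](NC(C)=O)=[CH2:5]`

Student: When these two molecules join into a ring, how do I follow what happens to the bonds along the way?

Start with the bonds themselves. C7-C8 forms and N6-C5 forms; these are the two new bonds. Inside the partners, C8-C5 drops to a single bond, and C7-N4 is drawn triple at the start and double in the ring. Now the molecules. One is the three-atom chain `[CH:7]#[N+:4][NH-:6]`, in which C7 and N6 are the two ends and N4 sits between them, carrying the formal positive charge while N6 carries the negative one. The other is the alkene `COC(=O)[C:8](NC(C)=O)=[CH2:5]`. Its C8 bears both the methyl ester group and the acetamido group, while C5 is a plain methylene end. The product is `COC(=O)[C@:8]1(NC(C)=O)[CH:7]=[N:4][NH:6][CH2:5]1`, a five-membered ring. Read around that ring and you find C8, C7, N4, N6 and C5, so the substituted carbon is joined to the carbon end of the chain and the methylene is joined to the nitrogen end. The reacting atoms form a ring of five atoms on the way there as well.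

That leaves things the drawing cannot tell you. Where on the path does the transition state lie? How far has each of the two new bonds come when the molecule gets there? How high is the climb? Does anything sit between start and finish?

Two conventions are needed to talk about this: bond orders are Wiberg bond orders in the IAO basis, and energies are given in electronic energy at B3LYP-D3(BJ)/def2-SVP in the gas phase, unless something else is named, and a barrier is counted from the complex of the two partners.

On the last question, the path has a single stage. Now walk along it and keep your eyes on the two gaps, the one between C7 and C8 and the one between N6 and C5. On the reactant side of the summit, at 27% of the stretch of the path in which the bonds change the electronic energy at B3LYP-D3(BJ)/def2-SVP in the gas phase is 10.4 kcal/mol above the complex of the two partners, with C7-C8 at 2.55 Å (bond order 0.13), N6-C5 at 2.21 Å (0.25).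

Next, look for the summit itself. In the calculation the transition state lies at 35% of the stretch of the path in which the bonds change, and judged by how far the bond changes have come, the transition state is early. As for the two new bonds there, N6-C5 is further along than C7-C8 at the transition state.

Move on past the summit and look at the same two gaps again, together with the energy: at 49% of the stretch of the path in which the bonds change the electronic energy at B3LYP-D3(BJ)/def2-SVP in the gas phase is 8.3 kcal/mol above the complex of the two partners, with C7-C8 at 2.32 Å (bond order 0.34), N6-C5 at 1.93 Å (0.59). If you want a marker for each bond separately, N6-C5 reaches half of its change at 44% of the stretch of the path in which the bonds change, while C7-C8 reaches half of its change at 61% of that stretch.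

What remains is the height of the climb. The path's own summit corresponds to an 11.2 kcal/mol barrier in electronic energy above the complex of the two partners at B3LYP-D3(BJ)/def2-SVP in the gas phase. A second energy evaluation on the same geometries yields a 12.4 kcal/mol barrier in electronic energy above the complex of the two partners at ωB97M-V/def2-TZVP//B3LYP-D3(BJ)/def2-SVP in the gas phase.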